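The forecaster could see the structures and the two bonds that change, and it could see no number of the calculation. The reaction as drawn is `c1cccc(-c2ccc(cc2)CN2c3c(cccc3)CC[C@H](C2=O)[N:2](CCC[CH2:3][Br:4])CC(N)(C)C)c1-c1n[nH]nn1>>c1(nn[nH]n1)-c1c(-c2ccc(cc2)CN2C(=O)[C@H]([N+:2]3([CH2:3]CCC3)CC(C)(C)N)CCc3c2cccc3)cccc1.[Br-:4]`. The reaction is a cyclisation in which an amine expels bromide from its own chain.

What do the structures hold? In the reactant N2 carries three carbon groups: a four-carbon chain, a methylene joined to a carbon with two methyl groups and a primary amine, and a ring carbon next to a carbonyl group. C3 is the terminal carbon of the four-carbon chain and carries Br4. N2-C3 forms and C3-Br4 breaks. The product holds a new five-membered ring with one nitrogen atom. That nitrogen bears a formal positive charge, and bromide stands apart as an anion.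

How high should the barrier be? The forecaster reasoned that a neutral molecule must separate into a cation and a bromide ion in the gas phase. It thought that only attraction within the pair and internal contacts would reward that separation. The forecaster judged that the two large groups on N2 would raise the barrier. It expected the nearby carbonyl group to reduce the electron density on N2 slightly. It expected a primary C3 and a good leaving group to help. The forecaster also expected the nearby primary amine to offer the departing bromide a helpful contact. It concluded that these effects would offset only part of the penalty.

What should the transition state look like? The forecaster expected a late transition state, with the carbon-bromine bond stretched and the new bond formed in good part.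

What does the calculation give? The source of the coordinates and energies is the neural network potential OrbMol v2. Gas-phase electronic energy is meant, counted from the minimum on the reactant side. The step has a barrier of 33.3 kcal/mol. The blind guess of 24.0 kcal/mol for the barrier proved 9.3 kcal/mol too low. Next comes a reaction energy of 4.2 kcal/mol from start to end of the path, with the products still together as an ion pair. The path was followed from a single starting conformer.

GFN2-xTB supplied the Wiberg bond orders. How far has the bond to bromine changed? The optimised structures show a C3-Br4 distance of 1.96 Å at the path's reactant end and C3-Br4 measuring 2.57 Å in the transition structure. The forecast of 2.58 Å for C3-Br4 turned out 0.01 Å too long. Beside that length stands a bond order of 0.49 for C3-Br4.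

And the new bond? The saddle point has a bond order of 0.37 for N2-C3. The calculation places N2-C3 measuring 1.53 Å at the end of the path beside an N2-C3 distance of 2.00 Å at the saddle. The guess of 2.05 Å for N2-C3 turned out 0.05 Å too long. The potential approximates ωB97M-V in def2-TZVPD. The reaction energy is uphill only because nothing solvates the ions in the gas phase: in a polar solvent such a ring closure runs downhill, to the ammonium salt.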